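`O=[N+]([O-])c1cccc(/[CH:1]=[S+:2]/[O-:9])c1.FC(F)(F)[C:5]#[CH:4]`

One group differs between the two reactions: C1 carries a 3-nitrophenyl group in `O=[N+]([O-])c1cccc(/C=[S+]/[O-])c1` and an isopropyl group in `CC(C)/C=[S+]/[O-]`. Each meets the same partner, `C#CC(F)(F)F`. The 3-nitrophenyl case, drawn with its labels, is `O=[N+]([O-])c1cccc(/[CH:1]=[S+:2]/[O-:9])c1.FC(F)(F)[C:5]#[CH:4]>>O=[N+]([O-])c1cccc([C@@H:1]2[S:2][O:9][CH:4]=[C:5]2C(F)(F)F)c1`. Reading the drawing, C1-C5 and O9-C4 are new bonds, C1-S2 drops to a single bond, and C5-C4 goes from triple to double. The product holds a five-membered ring of C1, S2, O9, C4 and C5. The varied group stands directly on C1, an atom that gains a bond, and everything else in the two drawings is identical.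

A careful reader has to ask several things here, and none can be answered from the drawing alone. Does a change on this atom touch the barrier at all, and in which direction? Does the change reach the transition state in a form that can be seen in the bonds? Where does the step end in each case?

The barrier comes first, and it needs a convention. Throughout, energies are given in electronic energy at ωB97M-V/def2-TZVP//B3LYP-D3(BJ)/def2-SVP in the gas phase, unless something else is named, and a barrier is counted from the separated molecules. For this pair, going from the isopropyl member to the 3-nitrophenyl member lowers the barrier in electronic energy above the separated molecules at ωB97M-V/def2-TZVP//B3LYP-D3(BJ)/def2-SVP in the gas phase by 1.6 kcal/mol, from 16.2 kcal/mol to 14.6 kcal/mol.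

A barrier alone leaves the transition states unseen, and each one has to be looked at in turn. By bond order is meant the Wiberg bond order in the IAO basis, at B3LYP-D3(BJ)/def2-SVP. The bond to ask about is C1-C5, formed at the atom that carries the varied group. The other new bond is O9-C4, at the opposite end of the forming ring. Is either of them further along, in either member? O9-C4 and C1-C5 are about equally far along at the transition state of the isopropyl member, and O9-C4 and C1-C5 are about equally far along at the transition state of the 3-nitrophenyl member. That still leaves the size of each bond's progress to be compared across the pair. How do the two members stand, bond by bond? The two members are about the same in the mean share of their change in bond order that the two forming bonds have made, the share of its change in bond order that C1-C5 has made, the share of its change in bond order that O9-C4 has made and the synchronicity, all at the transition state. And where on the path does the saddle point lie? The calculation places it plainly: the transition state is early in both members.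

The remaining question concerns the far end of the step. How much energy separates the product from the starting molecules in each case? The reaction energy in electronic energy between the separate, relaxed molecules of the two sides at ωB97M-V/def2-TZVP//B3LYP-D3(BJ)/def2-SVP in the gas phase for the isopropyl member, -61.2 kcal/mol, and that for the 3-nitrophenyl member, -60.2 kcal/mol, are about the same.

One check is left, on the level of theory used for the geometries. The barrier in electronic energy above the separated molecules at B3LYP-D3(BJ)/def2-SVP in the gas phase for the isopropyl member, 5.0 kcal/mol, and that for the 3-nitrophenyl member, 4.5 kcal/mol, are about the same.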